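The step is drawn as `Cl[C:7]1=[CH:1][CH:6]=[CH:2]CC1.C[C:4]#[C:8]C=O>>C[C:4]1=[C:8](C=O)[C@@H:2]2CC[C@@:7]1(Cl)[CH:1]=[CH:6]2`. In `Cl[C:7]1=[CH:1][CH:6]=[CH:2]CC1`, a ring of six atoms, C7 carries the chlorine atom and C2 carries one hydrogen, while C1 and C6 each carry one hydrogen between them. C7-C1 and C6-C2 are drawn double, and C1-C6 links them. Two methylene groups close the ring from C2 back to C7. In `C[C:4]#[C:8]C=O`, C4 bears a methyl group and C8 bears an aldehyde group. The drawing pairs C7 with C4 and C2 with C8, so the new bonds are C7-C4 and C2-C8, and the reacting atoms form a ring of six atoms at the transition state. On the product side, C1-C6 is the double bond of the new ring, C7-C1 and C6-C2 are single, and C4-C8 is drawn double where it was triple.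

As drawn, from left to right, this step is a Diels-Alder reaction with an alkyne as the dienophile. Turning an acyl group about its bond to the alkyne carbon can give more than one saddle point, and only one of them is given here, so its barrier is not shown to be the lowest; a check of eight reactions of amide, aldehyde, trifluoromethyl ketone and diester alkynes (b3lyp-d3bj with def2-svp, up to five starts each) found two to four, the two lowest about the same in height on six, close on two.

How high is the barrier at this saddle point, and in which kind of energy? How far does its height move from one level of theory to another on the same geometries?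

The setting, unless another is named: electronic energy, ωB97M-V/def2-TZVP//B3LYP-D3(BJ)/def2-SVP, the gas phase, with a barrier measured from the separated molecules. The bare electronic energy is the starting point, and here the calculation finds a barrier of 20.5 kcal/mol in electronic energy above the separated molecules at ωB97M-V/def2-TZVP//B3LYP-D3(BJ)/def2-SVP in the gas phase. Zero-point energy is the next term to enter, and the saddle point then has a barrier of 22.0 kcal/mol in electronic energy with zero-point energy above the separated molecules at ωB97M-V/def2-TZVP//B3LYP-D3(BJ)/def2-SVP in the gas phase. Enthalpy comes next, with a barrier of 21.2 kcal/mol in enthalpy above the separated molecules at ωB97M-V/def2-TZVP//B3LYP-D3(BJ)/def2-SVP in the gas phase. Set beside it, going from electronic energy to enthalpy at B3LYP-D3(BJ)/def2-SVP in the gas phase moves the barrier, counted from the separated molecules, by 0.7 kcal/mol: the two values count as about the same.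

The free energy of activation is the free-energy difference between the saddle point and the separated reactants in their standard state, the quantity on which a rate constant depends. The harmonic treatment comes out with a barrier of 36.6 kcal/mol in free energy (harmonic, 1 atm) above the separated molecules at ωB97M-V/def2-TZVP//B3LYP-D3(BJ)/def2-SVP in the gas phase. Going from electronic energy to free energy (harmonic, 1 atm) at B3LYP-D3(BJ)/def2-SVP in the gas phase raises the barrier, counted from the separated molecules, by 16.1 kcal/mol. With the low modes treated after Grimme, the saddle point has a barrier of 36.2 kcal/mol in free energy (low modes after Grimme, 1 atm) above the separated molecules at ωB97M-V/def2-TZVP//B3LYP-D3(BJ)/def2-SVP in the gas phase. A change of standard state brings a barrier of 34.7 kcal/mol in free energy (harmonic, 1 M) above the separated molecules at ωB97M-V/def2-TZVP//B3LYP-D3(BJ)/def2-SVP in the gas phase in the harmonic treatment. With the low modes treated after Grimme once again, the same change brings a barrier of 34.3 kcal/mol in free energy (low modes after Grimme, 1 M) above the separated molecules at ωB97M-V/def2-TZVP//B3LYP-D3(BJ)/def2-SVP in the gas phase.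

The level of theory is the remaining variable, and one set of structures, the saddle point and the minima on both sides as optimised at B3LYP-D3(BJ)/def2-SVP, gives a barrier in electronic energy above the separated molecules in the gas phase of 13.5 kcal/mol at B3LYP-D3(BJ)/def2-SVP, 18.2 kcal/mol at M06-2X/6-311+G(d,p), 20.5 kcal/mol at M06-2X/def2-TZVP, 21.5 kcal/mol at ωB97X-D/6-311+G(d,p) and 20.5 kcal/mol at ωB97M-V/def2-TZVP. How does each level stand against the one that produced the geometries? With B3LYP-D3(BJ)/def2-SVP as the reference, M06-2X/6-311+G(d,p)//B3LYP-D3(BJ)/def2-SVP gives a barrier, counted from the separated molecules, that is 4.7 kcal/mol higher, in electronic energy in the gas phase. In the same comparison, with B3LYP-D3(BJ)/def2-SVP as the reference, M06-2X/def2-TZVP//B3LYP-D3(BJ)/def2-SVP gives a barrier, counted from the separated molecules, that is 7.0 kcal/mol higher, in electronic energy in the gas phase. Likewise, with B3LYP-D3(BJ)/def2-SVP as the reference, ωB97X-D/6-311+G(d,p)//B3LYP-D3(BJ)/def2-SVP gives a barrier, counted from the separated molecules, that is 8.0 kcal/mol higher, in electronic energy in the gas phase.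

The path ends with a -46.1 kcal/mol reaction energy in electronic energy between the minima at the two ends of the path at B3LYP-D3(BJ)/def2-SVP in the gas phase. The step closes with a -48.7 kcal/mol reaction energy in electronic energy between the minima at the two ends of the path at ωB97M-V/def2-TZVP//B3LYP-D3(BJ)/def2-SVP in the gas phase.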